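What can be read off the drawings before any number is asked for? The hydrogen member is `C[C:1](C)([CH2:3]O)[CH2:7][CH:2]=O`, the hydroxy member `C[C:1](C)([CH2:3]O)[CH:7](O)[CH:2]=O`. In both, C1 is a quaternary carbon that bears two methyl groups, the hydroxymethyl carbon C3 and C7. C7 in turn is bonded to the aldehyde carbon C2. Between reactant and products C3-C2 forms, C1-C3 breaks and C7-C2 breaks, while C1-C7 rises to a double bond. The reacting atoms make a ring of four atoms at the transition state. One product, `O=CCO`, is common to both members; the other is `C=C(C)C` or `CC(C)=CO`.

Where does the one change sit? It sits on C7, an atom that gives up its bond to C2 and becomes one end of the new double bond. The group there is a hydrogen atom in one member and a hydroxy group in the other.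

What would one say from the structures alone? The forecaster reasoned that C1 would take on partial positive character as it gives up C3. It thought that the oxygen lone pair on C7 could feed into the developing double bond and ease that deficiency. The forecaster argued that the incipient alkene would become an incipient enol, with part of its oxygen conjugation present at the transition state. It reasoned that a contact between the hydroxy group and the carbonyl oxygen could organise the cyclic arrangement. A somewhat stronger C7-C2 bond was expected to count against this, but to weigh less. The forecaster expected the hydroxy member to have the lower barrier, by a moderate margin.

To judge that, one has to know what kind of energy is meant: energies are given in electronic energy at B3LYP-D3/TZVP in the gas phase, unless something else is named, and a barrier is counted from the reactant as the data set optimised it on its own. The energies are the RGD1 data set's own, at B3LYP-D3/TZVP; the set assigned each saddle point to its reaction with a trained classifier and reports no path followed from any of them at a DFT level; bond orders and charges are ours, at B3LYP-D3(BJ)/def2-SVP on the data set's geometries. On which member comes out below: the blind forecast that the hydroxy member would have the lower barrier holds: the barrier in electronic energy at B3LYP-D3/TZVP in the gas phase (above the reactant as the data set optimised it on its own) for the hydroxy member, 70.4 kcal/mol, is lower than that for the hydrogen member, 73.6 kcal/mol. For the distance between the two barriers, the barrier in electronic energy at B3LYP-D3/TZVP in the gas phase (above the reactant as the data set optimised it on its own) of the hydroxy member lies 3.2 kcal/mol below that of the hydrogen member. As to the size of that gap, the blind forecast of 4.0 kcal/mol for the gap by which the hydroxy member would lie below the other, both barriers taken in electronic energy at B3LYP-D3/TZVP in the gas phase (above the reactant as the data set optimised it on its own), came out 0.8 kcal/mol too large, which counts as a hit.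

What has to be known next is each saddle point itself. A word on definitions: bond orders are Wiberg bond orders in the IAO basis, at B3LYP-D3(BJ)/def2-SVP on the data set's geometries. In the optimised structures, the transition state is central in both members. C7 carries the changed group, and the bond to ask about is C7-C2. The calculation finds that at the transition state of the hydrogen member, C7-C2 is less advanced than C1-C3, and at the transition state of the hydroxy member, C1-C3 is further along than C7-C2. Then comes the new bond C3-C2: C3-C2 is further along than C7-C2 at the transition state of the hydrogen member, and at the transition state of the hydroxy member, C7-C2 is less advanced than C3-C2. Set side by side, the two members are about the same in the C3-C2 distance, the C7-C2 distance, the share of its change in bond order that C3-C2 has made, the share of its change in bond order that C1-C3 has made and the share of its change in bond order that C7-C2 has made, all at the transition state. That leaves C1-C3, where C1-C3 at the transition state of the hydroxy member, 2.46 Å, is shorter than that bond at the transition state of the hydrogen member, 2.54 Å.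

Where do the two steps stand in energy on the product side? Computed for the separate products, the reaction energy in electronic energy at B3LYP-D3/TZVP in the gas phase (between the molecules of the two sides, each as the data set optimised it on its own) for the hydrogen member, 20.0 kcal/mol, is lower than that for the hydroxy member, 21.3 kcal/mol.

And the C1-C3 distance set against the barrier?

In this pair the lower barrier in electronic energy at B3LYP-D3/TZVP in the gas phase goes with the shorter C1-C3 distance at the transition state.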